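`CO[B:8](OC)[C@@H:3]1[CH:6]=[CH:5][C:7](c2cccnc2)=[CH:2]1`

Note to self: read the drawing slowly. The central ring is a cyclopentadiene, five carbons with two double bonds. Going round it: C3, C6, C5, C7, C2. C3 carries a hydrogen and the dimethoxyboryl group, attached through B8, and all four bonds at C3 are single. B8 has two methoxy groups on it and C3 as its third partner. C3 has two ring neighbours, C6 and C2. C6 carries a hydrogen and is double-bonded to C5, and C2 is double-bonded to C7. C7 sits between C2 and C5 and carries the pyridyl group. That places C7 two ring bonds away from both C3 and C6.

The reaction as drawn: `CO[B:8](OC)[C@@H:3]1[CH:6]=[CH:5][C:7](c2cccnc2)=[CH:2]1>>CO[B:8](OC)[C@H:6]1[CH:3]=[CH:2][C:7](c2cccnc2)=[CH:5]1`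

On the right of the arrow, B8 stands on C6, and C6 has its hydrogen still. B8-C6 forms and B8-C3 breaks. C3-C2 rises to a double bond. C5-C7 rises to a double bond. C6-C5 drops to a single bond. C7-C2 drops to a single bond. C7 keeps the pyridyl group and B8 keeps its two methoxy groups.

The step drawn here, read from left to right, is a [1,5]-sigmatropic shift of a boryl group around a cyclopentadiene ring. The two sides of this step are mirror images of one molecule, which a drawing without stereo marks does not show: the step is degenerate.

Two conventions for everything below. Unless something else is named, an energy here is an electronic energy at B3LYP-D3(BJ)/def2-SVP in the gas phase, and a barrier is counted from the minimum at the reactant end of the path. Charges are IAO charges and bond orders are Wiberg bond orders in the IAO basis.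

The atoms to watch along the path are B8, C3 and C6. At 2% of the stretch of the path in which the bonds change the electronic energy at B3LYP-D3(BJ)/def2-SVP in the gas phase is 2.2 kcal/mol above the minimum at the reactant end of the path, with B8-C6 at 2.30 Å (bond order 0.09), B8-C3 at 1.62 Å (0.83).

Where does the transition state lie? The transition state lies at 51% of the stretch of the path in which the bonds change.

How high is the barrier? The calculation gives a barrier of 13.8 kcal/mol in electronic energy above the minimum at the reactant end of the path at B3LYP-D3(BJ)/def2-SVP in the gas phase. Beside it stands a barrier of 14.0 kcal/mol in electronic energy above the minimum at the reactant end of the path at ωB97M-V/def2-TZVP//B3LYP-D3(BJ)/def2-SVP in the gas phase.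

How far have the bond orders moved at the transition state? The two forming and breaking bonds have made 50% of their change in bond order at the transition state, on average: by that measure (under 40% early, over 60% late) it is central; where it lies on the way, in per cent of the stretch, is another measure.

The path has a single stage.

On the other side of the transition state, look at B8 again. At 74% of the stretch of the path in which the bonds change the electronic energy at B3LYP-D3(BJ)/def2-SVP in the gas phase is 7.1 kcal/mol above the minimum at the reactant end of the path, with B8-C6 at 1.64 Å (bond order 0.78), B8-C3 at 2.11 Å (0.16).

At 74% of that stretch the path is not yet at its end: the energy there lies 7.2 kcal/mol above the minimum at the product end of the path. The step has a reaction energy in electronic energy between the minima at the two ends of the path at B3LYP-D3(BJ)/def2-SVP in the gas phase that comes to -0.1 kcal/mol.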